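`CS[C:4](=[S:1])[O:3][c:8]1ccccc1>>CS[C:4]([S:1][c:8]1ccccc1)=[O:3]`

`CS[C:4](=[S:1])[O:3][c:8]1ccc(Oc2ccccc2)cc1>>CS[C:4]([S:1][c:8]1ccc(Oc2ccccc2)cc1)=[O:3]`

The two reactions drawn here belong to one class: read from left to right, each is a 1,3 shift of an aryl group from oxygen to sulfur in O-aryl thiono compounds.

One group separates the two structures: on the ring carbon para to C8, the hydrogen member carries a hydrogen atom and the phenoxy member carries a phenoxy group, an oxygen bridging to a second benzene ring. The rest of the two drawings is identical, and the bond changes apply to both members. Each reactant has a central carbon, C4, with three neighbours: a sulfur bearing a methyl group, S1 on a double bond, and O3 on a single bond. O3 is also joined to C8, a carbon of the six-membered ring. C8-S1 forms and C8-O3 breaks. O3-C4 rises to a double bond, and C4-S1 drops to a single bond. The sulfur bearing the methyl group stays bonded to C4 and has no part in these changes. The changed position is neither C8 nor a ring carbon next to C8: it lies across the ring, three ring bonds from C8 in either direction. Each product has C4 as a carbonyl carbon, double-bonded to O3 and single-bonded to S1 and to the sulfur bearing the methyl group. S1 links C4 to the ring at C8. The hydrogen member's product has a plain phenyl ring there, and the phenoxy member's product keeps the phenoxy group across the ring from C8.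

The geometries come from B3LYP-D3(BJ)/def2-SVP for both levels; which barrier is the lower is said only for gaps over 1.0 kcal/mol; all barriers here are electronic energies in the gas phase; the two barriers have the same kind of zero: the reactant at its lowest located minimum. The hydrogen member comes to a barrier of 40.4 kcal/mol at B3LYP-D3(BJ)/def2-SVP, the phenoxy member to one of 41.4 kcal/mol, a gap of 1.0 kcal/mol: too close to call. At B3LYP-D3(BJ)/def2-TZVP the calculation gives 38.1 kcal/mol for the hydrogen member and 39.2 kcal/mol for the phenoxy member; between the two lies a gap of 1.1 kcal/mol, the hydrogen member being the lower. From B3LYP-D3(BJ)/def2-SVP to B3LYP-D3(BJ)/def2-TZVP the hydrogen member's barrier moves by -2.3 kcal/mol and the phenoxy member's by -2.2 kcal/mol; taken as the phenoxy member's barrier less the hydrogen member's, the gap is +1.0 kcal/mol at B3LYP-D3(BJ)/def2-SVP and +1.1 kcal/mol at B3LYP-D3(BJ)/def2-TZVP, a move of 0.1 kcal/mol. Across 160 counted pairs of 145 reactions in this class, a barrier's move has a median size of 2.2 kcal/mol, a gap's move one of 0.1 kcal/mol, and eight of ten gaps move by no more than 0.3 kcal/mol; the order that is called at B3LYP-D3(BJ)/def2-SVP, in 41 pairs, stands at B3LYP-D3(BJ)/def2-TZVP in 37, is turned round in none and is too close to call in 4; this pair is one of those counted. As for a further pair of this class, the gap at B3LYP-D3(BJ)/def2-TZVP is usually found within 0.3 kcal/mol of the gap at B3LYP-D3(BJ)/def2-SVP; against a gap's 0.1 kcal/mol, a barrier's own median move is 2.2 kcal/mol: twice as much or more; these numbers are on the change of level alone, not on how true either level is. Here the gap moves by 0.1 kcal/mol, which is within the allowance of 0.3 kcal/mol; at B3LYP-D3(BJ)/def2-SVP the two are too close to call; at B3LYP-D3(BJ)/def2-TZVP the hydrogen member has the lower barrier.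

How often such an estimate holds was counted on some computed cases of the class; for further cases it may hold less often.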